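How high is the barrier for this step on cobalt? We put the drawing on the board and read it from the metal outward. `[CoH:3]<-1(<-[C-]#[O+])(<-[P:4](c2ccccc2)(C)C)(<-[C-]#[O+])<-[CH2:1]=[CH:5]1C[C@@H](c1n(C)ccc1)Nc1ccc(Cl)cc1>>[Co:3](<-[C-]#[O+])([CH2:1][CH2:5]C[C@H](Nc1ccc(cc1)Cl)c1cccn1C)(<-[P:4](C)(c1ccccc1)C)<-[C-]#[O+]`. An arrow in the drawing marks a ligand atom that lends electrons to the metal, and neighbouring carbons with arrows are held side-on as one unit. We see the alkene C1-C5 on Co3, and H3 bonded to Co3 as well. In the starting complex Co3 carries dimethylphenylphosphine and two carbon monoxide ligands. C5 carries a methylene link to a stereocentre, and that carbon bears a pyrrole ring, methylated on its nitrogen, and an amino group with a chlorophenyl ring. The step is a hydride shift from cobalt to the inner carbon of a bound alkene. The end drawing has an alkyl chain on cobalt, bonded through C1. C5-H3 forms while Co3-H3 and Co3-C5 turn into an agostic contact. Both energies and geometries were obtained with OrbMol v2, which is a neural network potential; OrbMol v2 was fitted to ωB97M-V/def2-TZVPD, and a small network trained at this level on like steps corrected geometries and energies alike.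

Now we write down what the drawing leaves open. Which spin state do we work in? All three points were computed with paired spins, as a singlet. How does the alkene sit on the metal? The alkene starts lined up with the bond from Co3 to H3. Where is the phosphine? On Co3, P4 starts beside H3. Do we have other arrangements around cobalt as well? Forms with the ligands rearranged were not computed. What becomes of H3 once it reaches carbon? At the end H3 and C5 are held by Co3 in an agostic contact, which the drawing leaves out.

We walk through the three points, following the moving hydrogen first. Co3-H3 goes from 1.47 Å through 1.50 Å at the saddle point to 1.74 Å. C5-H3 runs from 1.65 Å at the saddle to 1.17 Å after the step. Now the metal and its alkene carbons. Before the step Co3-C5 is 2.23 Å, at the saddle point 2.14 Å, after the step 2.22 Å. Co3-C1 is 2.07 Å in the transition structure and 1.95 Å after the step. At the transition state C5-C1 reads 1.40 Å; it is 1.36 Å before the step and 1.50 Å after the step. The phosphine gets its own line on the board. Co3-P4 stands at 2.21 Å in the transition state, against 2.18 Å before the step and 2.23 Å after the step. We add the angles that frame the moving hydrogen: at the transition state the angle C1-Co3-H3 comes to 88°, and the angle Co3-H3-C5 is 86° at the saddle point.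

Now we turn to the energies. Energies are gas-phase electronic energy, measured from the starting form. The answer to our opening question is an activation barrier of 2.5 kcal/mol. A single initial conformer stands behind the barrier. We write the other side of the profile next to it. The step ends 6.5 kcal/mol below its start, which leaves a barrier of 9.0 kcal/mol for the way back. We finish with what to keep in mind when reading these values. One barrier of the step, forward or back, is near the method's error. Zero-point energy is not part of the electronic energies, while a hydrogen moves in this step. The drawing fixed which carbon ends on cobalt, and the calculation did not choose it.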